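`C[C:8]1(C)[CH:6]=[C:3](C#N)[CH:9]=[CH:4][S:1]1`

A: Two methyl groups sit on C8, the saturated ring carbon next to S1, and a cyano group sits on C3. C6 links C8 to C3, C9 links C3 to C4, and C4 is bonded to S1. The ring of the reactant has six atoms.

B: Show me the step.

A: The step as drawn is `C[C:8]1(C)[CH:6]=[C:3](C#N)[CH:9]=[CH:4][S:1]1>>C[C:8](C)=[CH:6]/[C:3](C#N)=[CH:9]\[CH:4]=[S:1]`.

B: What kind of step is that?

A: The step drawn here, read from left to right, is a six-electron ring opening of a 2H-thiopyran, in which the bond from sulfur to the saturated ring carbon breaks, to an open-chain thiocarbonyl compound with a cis middle double bond.

B: Which bonds change as drawn?

A: S1-C8 breaks. C8-C6 rises to a double bond, C3-C9 rises to a double bond, and S1-C4 rises to a double bond. C6-C3 drops to a single bond, and C9-C4 drops to a single bond.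

B: What would one expect from the structures alone?

A: The forecaster reasoned that all these changes would pass through a single transition state with no intermediate. It concluded that the path should run in one stage. It expected the weak carbon-sulfur double bond of the thiocarbonyl group to leave the open chain above the ring. The forecaster reasoned that the step should be endothermic and that the transition state should lie late. The forecaster judged that the weak tertiary carbon-sulfur bond would help the barrier and that the poor thiocarbonyl group would work against it.

B: Then on to the calculation.

A: The level is B3LYP-D3(BJ)/def2-SVP in the gas phase, the energies are given in electronic energy and a barrier is counted from the minimum at the reactant end of the path, unless something else is named. Bond orders are Wiberg bond orders in the IAO basis.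

B: Take S1-C8. Where does it stand on the path?

A: 2% of the way along the stretch of the path in which the bonds change, the electronic energy at B3LYP-D3(BJ)/def2-SVP in the gas phase lies 5.1 kcal/mol above the minimum at the reactant end of the path; S1-C8 measures 2.01 Å (bond order 0.89).

B: Where does the transition state lie?

A: 69% of the stretch of the path in which the bonds change lies before the transition state.

B: How far has the bond change come there?

A: The blind forecast that the transition state would be late holds: judged by how far the bond change has come at the transition state, 75% (under 40% early, over 60% late), the transition state is late; the per cent of the stretch says where it lies on the way, which is another measure.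

B: How high is the saddle point?

A: The calculation gives a 31.9 kcal/mol barrier above the minimum at the reactant end of the path, in electronic energy at ωB97M-V/def2-TZVP//B3LYP-D3(BJ)/def2-SVP in the gas phase. Beside it stands a 23.4 kcal/mol barrier above the minimum at the reactant end of the path, in electronic energy at B3LYP-D3(BJ)/def2-SVP in the gas phase. The blind forecast of 31.0 kcal/mol for the barrier in electronic energy above the minimum at the reactant end of the path at B3LYP-D3(BJ)/def2-SVP in the gas phase lies 7.6 kcal/mol over the calculated value.

B: Now S1-C8 once more. What does it show?

A: 75% of the way along the stretch of the path in which the bonds change, the electronic energy at B3LYP-D3(BJ)/def2-SVP in the gas phase lies 23.2 kcal/mol above the minimum at the reactant end of the path; S1-C8 measures 2.72 Å (bond order 0.21). At 75% of that stretch the path is not yet at its end: the energy there lies 4.0 kcal/mol above the minimum at the product end of the path. The step shows a 19.2 kcal/mol reaction energy between the minima at the two ends of the path, in electronic energy at B3LYP-D3(BJ)/def2-SVP in the gas phase.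

B: What shape does the whole path have?

A: The blind forecast that the path would run in one stage holds: the path has a single stage.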